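Question: for the step `C/[C:2](C1OCCO1)=[S+:6]\[O-:9].COC(=O)[CH:3]=[CH2:8]>>COC(=O)[C@H:3]1[O:9][S:6][C@:2](C)(C2OCCO2)[CH2:8]1`, which bonds have to change, and how high is the barrier?

Two bonds have to be made: C2-C8 and O9-C3. No bond breaks outright: C2-S6 drops to a single bond, and C8-C3 drops to a single bond. The partner that supplies three of the reacting atoms is the sulfine `C/[C:2](=[S+:6]\[O-:9])C1OCCO1`. In it C2 is double-bonded to S6, S6 bears a formal positive charge, and O9, singly bonded to S6, bears a formal negative charge. C2 also carries a methyl group and a dioxolane ring, a ring of five atoms joined through the carbon that lies between its two oxygens. The other partner is methyl acrylate, `[CH2:8]=[CH:3]C(=O)OC`. Its double bond joins C3, which bears the ester group and one hydrogen, to C8, the methylene end.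

The chain C2, S6, O9 has two ends, and the alkene carbons bridge them: C8 joins C2, and C3 joins O9. The product `COC(=O)[C@@H:3]1[CH2:8][C@@:2](C)(C2OCCO2)[S:6][O:9]1` is a ring of five atoms, read round as C3, O9, S6, C2 and C8. S6-O9 is drawn as a single bond on both sides, and the product bears no formal charges. In the product S6 is bonded to O9 and C2, while C2 bears S6, C8, the methyl group and the dioxolane ring. C3 bears O9, C8, the ester group and its hydrogen. The ester group, the methyl group and the dioxolane ring take no part in the bond changes. C2-C8 and O9-C3 form in the same step. The transition state is exo, with the ester carbonyl group s-cis to the reacting C8-C3 double bond, and its reacting atoms form a ring of five atoms.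

No structure was relaxed in a solvent: each number there rests on single points at the gas-phase geometries and is set against the gas phase; energies are electronic, at B3LYP-D3(BJ)/def2-SVP, the barrier counted from the complex of the two partners; 0.5 kcal/mol or less counts as about the same.

The calculation finds a barrier of 20.2 kcal/mol in the gas phase for this step.

In acetonitrile the conductor-like model lowers the barrier by 0.7 kcal/mol and SMD lowers it by 1.4 kcal/mol.

In toluene the conductor-like model lowers the barrier by 0.4 kcal/mol and SMD lowers it by 0.8 kcal/mol: the first counts as about the same as in the gas phase.

In the conductor-like model the barrier comes out about the same in acetonitrile and in toluene: 0.3 kcal/mol apart.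

By charge is meant the IAO charge.

The labelled atoms are C2, S6 and O9 of the sulfine and C3 and C8 of methyl acrylate; at them C2-C8 and O9-C3 form, C2-S6 drops to a single bond, and C8-C3 drops to a single bond.

At the transition state the labelled atoms bear 0.40 e less charge, signs aside, than at the reactant end of the path.

Take 100 steps computed alike whose labelled atoms bear over 0.10 e less charge, signs aside, at the transition state: acetonitrile in the conductor-like model lowers the barrier in 30 of them, leaves it about the same in 35 and raises it in 35; this step is among the 30 with the lower barrier; in SMD acetonitrile lowers this step's barrier. A basis as small as def2-SVP describes oxidised sulfur poorly. On the same geometries the more reliable ωB97M-V/def2-TZVP gives this step a gas-phase barrier of 28.0 kcal/mol.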